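The bonds to follow in `C[C:7](=O)[N:9]1C[CH2:6]1>>C[CH:7]=O.C1[N:9]=[CH:6]1` are C7-H6, C6-H6, C7-N9 and N9-C6. A class means here the same pattern of bonds that form, break or change their order, between the same elements; its members are steps of two public data sets, computed anew.

The starting material is a single molecule, an acetyl aziridine. N9 stands in a three-membered ring with C6 and one unlabelled methylene carbon, and it has no hydrogen on it: its three single bonds all go to carbon, two inside the ring and the third out to C7. C7 is the carbonyl carbon of the acetyl group, and besides N9 it bears a methyl group and a doubly bonded oxygen. C6 is a second ring methylene carbon, bonded to N9 and to the unlabelled ring carbon, and it bears two hydrogens, H6 and one other. No bond to the unlabelled ring carbon is touched, and neither the methyl group nor the oxygen takes part in a bond change.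

C7-N9 breaks, and that cuts the acetyl group off the ring. C6-H6 breaks and C7-H6 forms in the same step, which hands H6 from the ring carbon to the carbonyl carbon. N9-C6 rises to a double bond. Two molecules come out. One is acetaldehyde, in which C7 now bears a hydrogen in the place of the nitrogen. The other is an azirine, a three-membered ring with a new carbon-nitrogen double bond, where N9 bears no substituent and C6 bears one hydrogen. At the saddle point, C7, N9, C6 and H6 form a ring of four atoms.

Barriers from the minimum at the reactant end of the path, in electronic energy, in the gas phase, on geometries optimised at B3LYP-D3(BJ)/def2-SVP. Between M06-2X/def2-TZVP and ωB97M-V/def2-TZVP this step's barrier moves by -0.4 kcal/mol: from 90.0 kcal/mol to 89.6 kcal/mol. That move has a median of -1.1 kcal/mol in its class (86 steps computed alike) and runs from -2.0 kcal/mol to -0.3 kcal/mol in eight of ten: this step lies inside that span. A next step of this class computed alike: its barrier at M06-2X/def2-TZVP plus the class's median, give or take 0.9 kcal/mol, is what to expect at ωB97M-V/def2-TZVP: it held in eight of ten or more of these steps. This step's own sum, 88.9 kcal/mol, misses its barrier at ωB97M-V/def2-TZVP by 0.7 kcal/mol: within the allowance; taken as it is, the barrier at M06-2X/def2-TZVP misses that at ωB97M-V/def2-TZVP by 0.4 kcal/mol; this step is one of the 86 steps counted.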